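As drawn, the reacting atoms of the reactant `CO[C:8]([O:3][CH2:1][C:6](C1CC1)=[CH2:5])=[S:9]` carry two groups, a methoxy group on C8 and a cyclopropyl group on C6, and the product is `CO[C:8](=[O:3])[S:9][CH2:5][C:6](C1CC1)=[CH2:1]`. As drawn, from left to right, this step is a [3,3] rearrangement of an O-allylic thiono compound to the S-allylic thiolo compound, drawn as one step. On the reactant side, C8 is double-bonded to S9 and single-bonded to O3 and to the methoxy oxygen. O3 links C8 to the methylene carbon C1, and C1 is bonded to C6. C6 is double-bonded to C5, a terminal methylene carbon, and it also bears the cyclopropyl group, a ring of three carbons. On the product side, C8 is double-bonded to O3 and single-bonded to S9 and to the methoxy oxygen. S9 links C8 to the methylene carbon C5, which is bonded to C6, and C1 is the terminal methylene carbon of the alkene. The new bond on the product side is S9-C5, between the sulfur and the methylene carbon that was the alkene terminus in the reactant. The bond that is gone is O3-C1. C8-O3 rises to a double bond, and S9-C8 drops to a single bond. In the allyl unit, C1-C6 rises to a double bond, and C6-C5 drops to a single bond. The comparison is of electronic energies in the gas phase; one set of geometries, optimised at B3LYP-D3(BJ)/def2-SVP, serves both levels; reaction energies are differences between the reactant and the product, each at its lowest located minimum. At M06-2X/def2-TZVP this step's reaction energy is -14.7 kcal/mol; at ωB97M-V/def2-TZVP it is -16.1 kcal/mol: a shift of -1.4 kcal/mol. Among the 344 steps counted for this class, the shift has a median of -1.4 kcal/mol, eight of ten from -1.8 kcal/mol to -1.1 kcal/mol; this step is among those counted and lies inside that span. As to a further step of the class, take 1.4 kcal/mol off the value at M06-2X/def2-TZVP, and the result estimates its reaction energy at ωB97M-V/def2-TZVP, allowing 0.4 kcal/mol (how far the span above reaches from its median); what the margin covers is the shift's spread among the counted steps, not the error of either level. Worked on this step, -14.7 kcal/mol less 1.4 kcal/mol makes -16.1 kcal/mol: the value at ωB97M-V/def2-TZVP, to the tenth.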